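`Cc1ccc([CH:8]2[CH2:5][C:2](=O)[CH2:7]2)cc1>>Cc1ccc([CH:8]=[CH2:7])cc1.O=[C:2]=[CH2:5]`

`CN(C)C(=O)[CH:8]1[CH2:5][C:2](=O)[CH2:7]1>>CN(C)C(=O)[CH:8]=[CH2:7].O=[C:2]=[CH2:5]`

The two reactions shown share their class: either one, taken from left to right as drawn, is a [2+2] cycloreversion of a cyclobutanone to a ketene and an alkene.

One group is the whole change between these two drawings: the 4-methylphenyl member has a 4-methylphenyl group on C8, and the dimethylcarbamoyl member has a dimethylcarbamoyl group there. In the 4-methylphenyl member a carbon of the benzene ring is the atom attached to C8; in the dimethylcarbamoyl member it is the carbonyl carbon of that group. The left-hand side of each reaction is one molecule, a cyclobutanone, with a four-membered ring that holds the ketone carbon. The ring atoms in order are C2, C5, C8 and C7, and C7 is bonded back to C2, the ketone carbon. The right-hand side is two molecules: a ketene built from C5, C2 and the oxygen on C2, and an alkene built from C7 and C8. C5-C8 breaks and C7-C2 breaks, so the ring is gone. C5-C2 rises to a double bond, and C8-C7 rises to a double bond. The changed group stands directly on C8 on both sides: a ring carbon on the left, and on the right a carbon of the new alkene double bond, with C7 as the bare methylene end. The ketene carries none of that group, so both reactions give the identical ketene.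

The reaction energies compared come from the single level B3LYP-D3(BJ)/def2-SVP, for the gas phase; two reaction energies within 1.0 kcal/mol of each other are too close to call; otherwise the more negative one is named as the lower; right-hand side less left-hand side, taken between the separate, relaxed molecules of the two sides: that is either member's reaction energy; reactants and products keep the structures optimised at B3LYP-D3(BJ)/def2-SVP, where their harmonic frequencies are computed as well; free energy is meant at 298.15 K, with each molecule as an ideal gas at 1 atm; one molecule ends as two in both reactions: translation and rotation are gained at the cost of vibration, a gain of entropy that the free energy counts and the electronic energy does not.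

The reaction energies in electronic energy are 23.7 kcal/mol (the 4-methylphenyl member) and 28.1 kcal/mol (the dimethylcarbamoyl member); the two differ by 4.4 kcal/mol, with the 4-methylphenyl member the lower.

For the reaction energy in free energy the calculation returns 8.0 kcal/mol for the 4-methylphenyl member and 11.4 kcal/mol for the dimethylcarbamoyl member: the 4-methylphenyl member is lower in reaction energy by 3.4 kcal/mol.

Run the dimethylcarbamoyl member's reaction forwards and the 4-methylphenyl member's backwards, on paper: the energy of that exchange is the dimethylcarbamoyl member's reaction energy less the 4-methylphenyl member's.

As the kind of energy changes, the 4-methylphenyl member's reaction energy shifts by -15.7 kcal/mol, the dimethylcarbamoyl member's by -16.7 kcal/mol: the difference goes from +4.4 kcal/mol to +3.4 kcal/mol, a change of 1.0 kcal/mol.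

Within the class (49 counted pairs from 48 reactions), a reaction energy shifts by 16.2 kcal/mol in the median, a difference by 0.4 kcal/mol (sizes only); eight in ten differences change by 0.7 kcal/mol at most; a lower member is named in electronic energy in 38 pairs; in free energy that member stays lower in 38, gives way in none, and the call is too close in none; that count includes this pair.

Given a further pair from this class, take the difference in free energy to be its value in electronic energy: within 0.7 kcal/mol of that value eight times out of ten; of the 38 ranked pairs the ranking survives in 38; the 0.4 kcal/mol of a difference compares with 16.2 kcal/mol for a reaction energy on its own: at least double; the accuracy of the harmonic treatment is not what these counts test.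

For this pair the rule is off by 1.0 kcal/mol, a miss outside the 0.7 kcal/mol that covers eight pairs in ten; in electronic energy as in free energy, the lower reaction energy belongs to the 4-methylphenyl member.

How often such an estimate holds was counted on some computed cases of the class; for further cases it may hold less often.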